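How high is the barrier when a copper boryl complex delivers boron to an alkene it already holds? The case is a copper boryl complex of an allyl ether, whose ether chain ends in a uracil ring bearing an ethyl group and a dihydronaphthylmethyl group: `[Cu:2]<-1([B:5]2OC(C)(C)C(C)(O2)C)(<-[CH2:3]=[CH:1]1COCn1c(CC2[C@H]3C=CC=C[C@H]3C=CC=2)c(c([nH]c1=O)=O)CC)<-[P:4](C(C)C)(C(C)C)C(C)C>>[Cu:2]([C@H:1](COCn1c(=O)[nH]c(=O)c(c1CC1=CC=C[C@H]2[C@@H]1C=CC=C2)CC)[CH2:3][B:5]1OC(C)(C(C)(O1)C)C)<-[P:4](C(C)C)(C(C)C)C(C)C`. The drawing shows an insertion of an alkene into a copper-boron bond that leaves copper on the inner carbon. At the start Cu2 holds triisopropylphosphine, beside a pinacol boryl group on B5 and the alkene C1-C3, held side-on. In the drawing C3-B5 forms while Cu2-B5 and Cu2-C3 break. This is one step of the cycle, from a complex taken as already formed. The complex was taken as a singlet at all three points. A neural network potential named OrbMol v2 produced both energies and geometries; OrbMol v2 imitates ωB97M-V/def2-TZVPD, and a small network trained at that level on like steps corrected both geometries and energies. The direction of addition was fixed by the drawing and not chosen by the calculation, and the direction that puts Cu2 on C3 is not told here. No other reactive group of the molecule was tested.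

The forecaster had the structures, the type of step, the method and a remark on the start, but no number. The forecaster judged the boryl group a strong donor that pushed electrons through copper into the empty orbital of the alkene, leaving C3 open to ready attack. It reasoned that, with the alkene already held, the barrier covered only the slide of boron from copper onto C3, with no cost for capturing the alkene, and it settled on a modest figure. It expected C3, the less hindered end, to accept the boryl group while C1 kept copper, helped by the electron-withdrawing ether oxygen on its side. It pictured the saddle point as a planar arrangement of Cu2, C1, C3 and B5. It judged that the phosphine stayed on copper throughout, that its bulk helped the step a little by destabilising the crowded start, and that the uracil and the ring system beyond it remained spectators. It reasoned that strong carbon-boron and copper-carbon bonds, won at the price of a copper-boron bond, a weak side-on hold and the alkene pi bond, made the step clearly downhill. It also expected the copper-boron bond to stretch only modestly at the transition state, as an early, downhill step retained much of that bond.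

Gas-phase electronic energy is meant, counted from the first minimum. This step carries a barrier of 14.2 kcal/mol. A single starting conformer stands behind the barrier. The guess for the barrier, 11.0 kcal/mol, came out 3.2 kcal/mol too low. Counted from the start, the final form is 20.2 kcal/mol lower, which leaves 34.4 kcal/mol for the reverse step. For end minus start the guess was -22.0 kcal/mol, 1.8 kcal/mol too low. Cu2-B5 is 2.03 Å in the starting form and 2.11 Å at the top of the barrier. The guess of 2.17 Å for Cu2-B5 at the saddle point proved 0.06 Å too long. Cu2-C3 is 2.04 Å in the starting form, 2.04 Å at the top of the barrier and 3.05 Å in the final form. Cu2-C1 runs from 2.10 Å in the starting form to 1.99 Å at the top of the barrier and to 1.96 Å in the final form, and Cu2-P4 is 2.26 Å in the starting form, 2.18 Å at the top of the barrier and 2.23 Å in the final form. C1-C3 moves from 1.38 Å through 1.48 Å at the top of the barrier to 1.54 Å. In the final form C3-B5 is 1.56 Å. No length is given for C3-B5 at the saddle point, where the method is less certain.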